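Start with what sits around the reacting atoms in this reaction: `c1(ccc([C@H]2[C@H]3CCC[C@@H]([C@@H](c4ccc(C)cc4)N2[C:1](=[O:3])[O:2][C:8]([CH3:4])(C)C)/C3=N\OC)cc1)C>>[C:1](N1[C@H]([C@@H]2/C([C@@H](CCC2)[C@H]1c1ccc(cc1)C)=N/OC)c1ccc(cc1)C)(=[O:2])[OH:3].C[C:8](C)=[CH2:4]`. The carbonyl carbon C1 sits on the ring nitrogen and carries two oxygens, the doubly bonded O3 and the singly bonded O2. O2 is bonded to C8, the quaternary carbon of a tert-butyl group. C4 is one of the three methyl carbons on C8, and H4 is one of its hydrogens. The ring nitrogen has two ring carbons next to it, each bearing a tolyl group.

This is a loss of isobutene from a tert-butyl carbamate.

As drawn, O3-H4 forms, while O2-C8 and C4-H4 break. In the products, C1-O3 becomes single, C1-O2 becomes double, and C8-C4 becomes double.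

From these structures one would expect a polar transition state. The forecaster reasoned that the tertiary carbon C8 could carry substantial positive charge. It reasoned that the nitrogen would push electron density into C1 and make O3 a better proton acceptor. The forecaster expected the step to stay costly in the gas phase. It thought the free energy barrier should lie close to the electronic one. H4 should be in flight between C4 and O3 in the transition state. The forecaster reasoned that a cationic carbon would make the methyl hydrogen acidic and that the basic oxygen would pull on it. It expected a clearly stretched C4-H4 bond and a forming O3-H4 bond slightly longer than that.

For the two bonds that break, the computed structure has O2-C8 of length 1.46 Å at the start of the path and C4-H4 at 1.09 Å at the reactant end. Next comes 1.36 Å for O3-H4 and 2.13 Å for O2-C8 and 1.27 Å for C4-H4 in the transition state. The forecast of 1.35 Å for O3-H4 ended up 0.01 Å too short. As for the carbon side of H4, the forecast of 1.28 Å for C4-H4 ended up 0.01 Å too long. The new hydroxyl group on C1 carries O3-H4 measuring 0.98 Å at the product end of the path.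

Lengths give one view of the saddle point, and bond orders give another. GFN2-xTB yielded the Wiberg bond orders. The three drawn bonds stand at an O3-H4 bond order of 0.31 in the transition structure, an O2-C8 bond order of 0.23 and a C4-H4 bond order of 0.52. Beside them the computation shows a C1-O3 bond order of 1.34, a C1-O2 bond order of 1.43 and a C8-C4 bond order of 1.36.

How high is the climb?

Behind structures and energies stands OrbMol v2, which is a neural network potential. The potential stands in for ωB97M-V in def2-TZVPD. Every electronic energy includes a correction from a small network trained on like steps at the potential's target DFT level.

Energies are gas-phase free energy (low modes after Grimme, at 298 K and 1 atm), counted from the path's first minimum. The step has to clear a 36.8 kcal/mol barrier. The blind forecast of 37.0 kcal/mol for the barrier ended up 0.2 kcal/mol too high. Last comes an energy change of 9.7 kcal/mol from one end of the path to the other, where the products lie together as one complex. The barrier belongs to one starting conformer. The correction enters the electronic energy only, and the thermal terms are the potential's own.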